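`C/[CH:2]=[CH:3]\N.N/[N:5]=[CH:8]\O`

Begin with the ring of four reacting atoms at the saddle point of this step, C2, C3, N5 and C8, in the reaction `C/[CH:2]=[CH:3]\N.N/[N:5]=[CH:8]\O>>C[CH:2]1[CH:8](O)[N:5](N)[CH:3]1N`. What can you read off the drawing? C2 carries a methyl group and C3 an amino group; in the other molecule, N5 carries an amino group and C8 a hydroxyl group. Which atoms pair up? C2-C8 forms and C3-N5 forms. C3-C2 drops to a single bond, and C8-N5 drops to a single bond.

Where do the structures come from? The saddle point and the minima on both sides were optimised at B3LYP-D3(BJ)/def2-SVP, in the gas phase. Each other level in this case is a single point on those structures. So you have two questions to keep in mind. How high is the barrier at each level, and how far does each number stand from the one at the level of the geometry?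

Now for the energies: energies are given in electronic energy at B3LYP-D3(BJ)/def2-SVP in the gas phase, unless something else is named, and a barrier is counted from the separated molecules. You start from a 46.8 kcal/mol barrier in electronic energy above the separated molecules at B3LYP-D3(BJ)/def2-SVP in the gas phase. Keep the basis set and leave out the dispersion term, and the calculation gives a 53.1 kcal/mol barrier in electronic energy above the separated molecules at B3LYP/def2-SVP//B3LYP-D3(BJ)/def2-SVP in the gas phase. Now change both functional and basis set, and the single point on those structures returns a 51.6 kcal/mol barrier in electronic energy above the separated molecules at M06-2X/def2-TZVP//B3LYP-D3(BJ)/def2-SVP in the gas phase.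

What, then, are the shifts? Take the dispersion term first. At B3LYP-D3(BJ)/def2-SVP, in electronic energy, the D3(BJ) dispersion term lowers the barrier, counted from the separated molecules, by 6.3 kcal/mol. And the other level? In electronic energy in the gas phase, the change from B3LYP-D3(BJ)/def2-SVP to M06-2X/def2-TZVP//B3LYP-D3(BJ)/def2-SVP raises the barrier, counted from the separated molecules, by 4.9 kcal/mol.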